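Which groups sit on the reacting atoms of `CC(C)(C)[C:5](=O)[O:9]/[C:2](C)=[N:1]/C>>CC(C)(C)[C:5](=O)[N:1](C)[C:2](C)=[O:9]`?

The step drawn here, read from left to right, is a Mumm rearrangement.

On the left stands `CC(C)(C)[C:5](=O)[O:9]/[C:2](C)=[N:1]/C`. C5 carries a tert-butyl group and a doubly bonded oxygen, and its third bond runs to O9. O9 links C5 to C2. C2 carries a methyl group and a double bond to N1, and N1 carries a methyl group of its own. Read along the chain, the reacting atoms run C5, O9, C2, N1. This molecule is an isoimide.

What stands on the right? It is `CC(C)(C)[C:5](=O)[N:1](C)[C:2](C)=[O:9]`, an imide, with two carbonyl groups on one nitrogen. N1 is bonded to three carbons: its methyl carbon, C2 and C5. C5 is the carbonyl carbon that bears the tert-butyl group. C2 is the carbonyl carbon that bears the methyl group, and its oxygen is O9.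

Which bonds are new, and which are gone? N1-C5 forms and O9-C5 breaks. In the same step, C2-O9 rises to a double bond and C2-N1 drops to a single bond.

The two levels differ in how the energy is computed, not in the structures: the geometries are those of B3LYP-D3(BJ)/def2-SVP; electronic energies in the gas phase are used throughout; a reaction energy is the difference between the reactant and the product, each at its lowest located minimum. From B3LYP-D3(BJ)/def2-SVP to B3LYP-D3(BJ)/def2-TZVP this step's reaction energy goes from -11.9 kcal/mol to -9.9 kcal/mol, a shift of +2.0 kcal/mol. Among the 147 steps counted for this class, the shift has its median at +2.1 kcal/mol; +1.2 kcal/mol to +2.8 kcal/mol holds eight of ten; this step, one of those counted, lies inside that span. Given a further step of the class, the estimate of the reaction energy at B3LYP-D3(BJ)/def2-TZVP is the value at B3LYP-D3(BJ)/def2-SVP plus 2.1 kcal/mol; 0.9 kcal/mol is the margin, as far as that span reaches from the median; what the margin covers is the shift's spread among the counted steps, not the error of either level. This step by the rule: -11.9 kcal/mol plus 2.1 kcal/mol comes to -9.8 kcal/mol, against -9.9 kcal/mol at B3LYP-D3(BJ)/def2-TZVP, 0.1 kcal/mol away, inside the margin.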